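What has to happen to the bonds in `C[C:3](=[CH2:8])/[CH:7]=[CH:1]\[CH:6]=[CH:11]/[CH2:9]c1ccccc1>>C/[C:3]([CH3:8])=[CH:7]/[CH:1]=[CH:6]\[CH:11]=[CH:9]\c1ccccc1`, and what barrier does that step carry?

Start with the two bonds that are made and broken: H9-C8 forms and H9-C9 breaks.

The step drawn here, read from left to right, is a [1,7]-sigmatropic hydrogen shift.

Look at the reactant along its chain. It is a neutral hydrocarbon with an open triene chain, and the seven carbons C8, C3, C7, C1, C6, C11 and C9 run in that order from one reacting end to the other. Three double bonds alternate with single bonds along this chain: C3-C8, C1-C7 and C6-C11 are double as drawn, and C7-C3, C6-C1 and C9-C11 are single. The two inner double bonds, C1-C7 and C6-C11, are both drawn cis.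

Now the two ends. C8 is a methylene end: it carries two hydrogens and its double bond to C3. C3 carries a methyl group beside the chain. At the other end, C9 is a saturated carbon that bears a phenyl ring, H9 and a second hydrogen, and it is joined to C11.

Each bond of the chain changes as H9 passes from C9 to C8. C3-C8 drops to a single bond, and C7-C3 rises to a double bond. C1-C7 drops to a single bond, and C6-C1 rises to a double bond. C11-C6 drops to a single bond, and C9-C11 rises to a double bond. No carbon-carbon bond forms or breaks, and the bonds of the phenyl ring are untouched.

The product has a new methyl group at C8, so C3 now bears two methyl groups. C9 now bears the phenyl ring and one hydrogen, and its new double bond to C11 is drawn trans.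

Both barriers count from the reactant at its lowest located minimum, at B3LYP-D3(BJ)/def2-SVP, with geometries and harmonic frequencies of that level, as an ideal gas at 298.15 K and 1 atm; in this class one molecule passes through the saddle point.

Added here are the changes in zero-point energy and thermal enthalpy and the entropy term, which is minus the temperature times the change in entropy.

The barrier goes from 16.3 kcal/mol in electronic energy to 15.2 kcal/mol in free energy: by -1.1 kcal/mol.

333 reactions of the class are counted: their median correction is -0.6 kcal/mol, and four of five run from -1.4 kcal/mol to 0.0 kcal/mol; here it lies inside that range.

Among these reactions a correction of -0.6 kcal/mol brought the electronic barrier to the one in free energy, within a margin of 0.8 kcal/mol, in at least four cases in five.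

16.3 kcal/mol less 0.6 kcal/mol leaves 15.7 kcal/mol; computed: 15.2 kcal/mol; the gap, 0.5 kcal/mol, lies inside the margin.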